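How high is the barrier of this step, and what do I allow for on the next step of its kind?

Good question; take the drawing and look at what sits on each labelled atom: `C[C@@:7]1(c2ccc(Cl)cc2)[CH2:6][C:9](=O)[O:3]1>>C[C:7](c1ccc(Cl)cc1)=[CH2:6].O=[C:9]=[O:3]`. As drawn, from left to right, this step is a loss of carbon dioxide from a beta-lactone ([2+2] cycloreversion to an alkene).

C7 bears a methyl group and a para-chlorophenyl group, and its other two bonds go to C6 and O3. With four different substituents, C7 is a stereocentre. The chlorine stands para to C7 on the benzene ring, and that ring and the methyl group keep all their bonds through the step. Next to C7 lies C6, a methylene carbon with two hydrogens, bonded to C7 and C9. C9 is the carbonyl carbon of the lactone: it holds a double bond to an oxygen that carries no label, and single bonds to C6 and O3. O3 is the ring oxygen, bonded to C9 and C7.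

Read round the ring of the reactant and you count four members, three carbons and one oxygen. Two bonds of that ring break, C6-C9 and C7-O3, and they are opposite sides of it. The other two sides change as well. C6-C7 rises to a double bond, and this new alkene has C7 bearing its methyl and para-chlorophenyl groups and C6 as the methylene end. O3-C9 rises to a double bond, and C9 now carries two doubly bonded oxygens as a separate molecule of carbon dioxide.

Both barriers are electronic energies in the gas phase, counted from the reactant at its lowest located minimum, on geometries from B3LYP-D3(BJ)/def2-SVP. The barrier of this step: 31.5 kcal/mol at B3LYP/def2-SVP; 30.5 kcal/mol at B3LYP-D3(BJ)/def2-SVP; the move, -1.0 kcal/mol. For that change the class's median is -0.8 kcal/mol over 166 steps computed alike; eight of ten lie between -1.3 kcal/mol and -0.5 kcal/mol; this step lies inside that span. What to allow for on a next step of this class computed alike: 0.5 kcal/mol around the barrier at B3LYP/def2-SVP with the class's median added, as in eight of ten or more of these steps. For this step the sum is 30.7 kcal/mol and the barrier at B3LYP-D3(BJ)/def2-SVP 30.5 kcal/mol: 0.2 kcal/mol apart, within the allowance.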